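In `c1cc([Se:8]c2ccoc2)co1` the selenium atom Se8 carries two five-membered rings, each with one ring oxygen. Each ring is bound to Se8 through a ring carbon that has no bond to that ring oxygen. The two rings are the same, and Se8 bears no oxygen. In `C[C:5](=[O:2])[O:3][OH:1]` a methyl group sits on C5, O2 is double-bonded to C5, and C5 is joined through O3 to O1, the oxygen that bears H1. Around C5 the drawing shows three neighbours: the methyl carbon, O2 and O3.

What becomes of these two molecules? The step as drawn is `c1cc([Se:8]c2ccoc2)co1.C[C:5](=[O:2])[O:3][OH:1]>>c1cc([Se:8](c2ccoc2)=[O:1])co1.C[C:5]([OH:2])=[O:3]`. The step drawn here, read from left to right, is an oxidation of a selenide to the selenoxide by a peracid.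

Which bonds have to change? Reading the two sides against each other, Se8-O1 forms and H1-O2 forms, while O1-H1 breaks and O1-O3 breaks. O3-C5 rises to a double bond and C5-O2 drops to a single bond. O1 ends on selenium in `[O:1]=[Se:8](c1ccoc1)c1ccoc1`, H1 ends on O2, and what is left of the peracid is the acid `CC(=O)O`. Both rings stand unchanged on the right side, and so does the methyl group.

That much stands in the drawing. How high is the barrier, and how far does that number differ from level to level? The saddle point and the minima on both sides were optimised at B3LYP-D3(BJ)/def2-SVP, and each other level is a single point on those geometries. Unless something else is named, barriers are counted from the separated molecules and given in electronic energy, in the gas phase, at B3LYP-D3(BJ)/def2-SVP.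

What does each of the other levels do to the barrier? Take the shifts one at a time, each counted from the geometry's own level. From B3LYP-D3(BJ)/def2-SVP to B3LYP/6-31G(d)//B3LYP-D3(BJ)/def2-SVP the barrier, counted from the separated molecules, rises by 4.0 kcal/mol; both barriers are in electronic energy in the gas phase. Next, from B3LYP-D3(BJ)/def2-SVP to B3LYP-D3(BJ)/def2-TZVP//B3LYP-D3(BJ)/def2-SVP the barrier, counted from the separated molecules, rises by 1.4 kcal/mol; both barriers are in electronic energy in the gas phase.

Then come two levels with functionals of other names. From B3LYP-D3(BJ)/def2-SVP to M06-2X/6-31G(d)//B3LYP-D3(BJ)/def2-SVP the barrier, counted from the separated molecules, rises by 14.0 kcal/mol; both barriers are in electronic energy in the gas phase. Last, from B3LYP-D3(BJ)/def2-SVP to ωB97X-D/def2-TZVP//B3LYP-D3(BJ)/def2-SVP the barrier, counted from the separated molecules, rises by 12.3 kcal/mol; both barriers are in electronic energy in the gas phase.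

What are the barriers themselves, level by level, in this same order? One set of structures, the saddle point and the minima on both sides as optimised at B3LYP-D3(BJ)/def2-SVP, gives a barrier in electronic energy above the separated molecules in the gas phase of 2.8 kcal/mol at B3LYP-D3(BJ)/def2-SVP, 6.8 kcal/mol at B3LYP/6-31G(d), 4.2 kcal/mol at B3LYP-D3(BJ)/def2-TZVP, 16.8 kcal/mol at M06-2X/6-31G(d) and 15.1 kcal/mol at ωB97X-D/def2-TZVP.

Now the energy of the whole step, from the two molecules on the left to the two on the right, in the same order of levels. The geometry's own level gives a reaction energy of -20.4 kcal/mol at B3LYP-D3(BJ)/def2-SVP in the gas phase, in electronic energy, between the separate, relaxed molecules of the two sides. Next stand a reaction energy of -17.8 kcal/mol at B3LYP/6-31G(d)//B3LYP-D3(BJ)/def2-SVP in the gas phase, in electronic energy, between the separate, relaxed molecules of the two sides and a reaction energy of -26.9 kcal/mol at B3LYP-D3(BJ)/def2-TZVP//B3LYP-D3(BJ)/def2-SVP in the gas phase, in electronic energy, between the separate, relaxed molecules of the two sides. The remaining two levels give a reaction energy of -17.5 kcal/mol at M06-2X/6-31G(d)//B3LYP-D3(BJ)/def2-SVP in the gas phase, in electronic energy, between the separate, relaxed molecules of the two sides and a reaction energy of -27.2 kcal/mol at ωB97X-D/def2-TZVP//B3LYP-D3(BJ)/def2-SVP in the gas phase, in electronic energy, between the separate, relaxed molecules of the two sides.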